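Two bonds have to break and none has to form in `C[n:1]1[n:7][c:8](-c2ccccc2)[o:6][c:2]1=O>>C[N-:1][N+:7]#[C:8]c1ccccc1.O=[C:2]=[O:6]`: C8-O6 and N1-C2. The reactant `C[n:1]1[n:7][c:8](-c2ccccc2)[o:6][c:2]1=O` is a five-membered ring of N1, N7, C8, O6 and C2. N1 carries the methyl group, C8 carries the phenyl group, and C2 carries a carbonyl oxygen outside the ring. N1 is bonded to N7 and to C2, and O6 is bonded to C8 and to C2, so C2 stands between a nitrogen and an oxygen. Cutting C8-O6 and N1-C2 opens the ring at two places and leaves two fragments. One fragment holds C2, O6 and the carbonyl oxygen: this is carbon dioxide, `O=[C:2]=[O:6]`, in which C2-O6 rises to a double bond. The other fragment holds N1, N7 and C8 as an open chain, with the methyl group at one end and the phenyl group at the other: this is `C[N-:1][N+:7]#[C:8]c1ccccc1`. As drawn, it bears a negative formal charge on N1 and a positive formal charge on N7, and C8-N7 is a triple bond there, where the ring has a double bond. N7-N1 is drawn as a single bond on both sides of the arrow. The reactant bears no formal charges, so the separated charges on N1 and N7 belong to the open chain alone. All of this is one step, with one saddle point between the ring and the two fragments. How high does the path reach between them?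

Energies are electronic, at B3LYP-D3(BJ)/def2-SVP; the barrier is counted from the minimum at the reactant end of the path; each number in a solvent rests on single points at the gas-phase geometries and is set against the gas phase; 0.5 kcal/mol or less counts as about the same. For this step the calculation arrives at a barrier of 54.6 kcal/mol in the gas phase. C8 keeps its phenyl group through the step. In the conductor-like model acetonitrile lowers the barrier by 3.9 kcal/mol and toluene lowers it by 2.0 kcal/mol. N1 keeps its methyl group through the step. In SMD acetonitrile lowers the barrier by 3.1 kcal/mol and toluene lowers it by 1.5 kcal/mol. Between the conductor-like model and SMD the barrier differs most for acetonitrile: by 0.8 kcal/mol, SMD's being the higher. The charges are IAO charges. The labelled atoms are N1, the ring nitrogen with the methyl group; N7, the ring nitrogen next to it; C8, the ring carbon with the phenyl group; O6, the ring oxygen; and C2, the carbonyl carbon; at these atoms C8-O6 and N1-C2 break, C2-O6 rises to a double bond and C8-N7 becomes a triple bond as drawn. Signs aside, the labelled atoms bear about as much charge at the transition state as at the reactant end of the path. In every 100 steps computed alike whose labelled atoms bear about as much charge, signs aside, at the transition state, acetonitrile in the conductor-like model lowers the barrier in 46, raises it in 18 and leaves it about the same in 36: this step belongs to the 46 with the lower barrier; in SMD acetonitrile lowers this step's barrier.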